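The reaction `[CH2:2]=[N+:6]=[N-:4].C[C:3]#[C:5]c1ccc([N+](=O)[O-])cc1>>C[C:3]1=[C:5](c2ccc([N+](=O)[O-])cc2)[N:4]=[N:6][CH2:2]1` has the 4-nitrophenyl group on C5 and a methyl group on C3, the two carbons of the triple bond. Its counterpart `[CH2:2]=[N+:6]=[N-:4].C[C:3]#[C:5]C(F)F>>C[C:3]1=[C:5](C(F)F)[N:4]=[N:6][CH2:2]1` differs in one group: a difluoromethyl group stands on C5, and everything else is unchanged. The molecule `[CH2:2]=[N+:6]=[N-:4]` is common to both, with its carbon C2 and its terminal nitrogen N4 as the reacting ends and N6 between them. Two bonds form, C2-C3 and N4-C5, and a ring of five atoms closes. The varied group stands directly on a reacting atom: C5 is one end of the new bond N4-C5.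

The forecaster reasoned that the barrier should fall as the alkyne grows poorer in electrons. It argued that the 4-nitrophenyl group would drain density through the ring and lower the accepting orbital of the triple bond considerably. The difluoromethyl group was thought to withdraw through its single bonds alone, which should give a weaker effect. The forecaster concluded that conjugation would outweigh everything else and that the 4-nitrophenyl member would have the lower barrier. It guessed the size of that gap as well.

Here the level is ωB97M-V/def2-TZVP//B3LYP-D3(BJ)/def2-SVP in the gas phase, energies are told in electronic energy and a barrier is measured from the complex of the two partners, save where something else is named. On the order of the two members, the blind forecast that the 4-nitrophenyl member would have the lower barrier does not hold: the barrier in electronic energy above the complex of the two partners at ωB97M-V/def2-TZVP//B3LYP-D3(BJ)/def2-SVP in the gas phase for the 4-nitrophenyl member, 21.3 kcal/mol, is higher than that for the difluoromethyl member, 19.0 kcal/mol. The blind forecast of 2.5 kcal/mol for the gap by which the 4-nitrophenyl member would lie below the other, both barriers taken in electronic energy above the complex of the two partners at ωB97M-V/def2-TZVP//B3LYP-D3(BJ)/def2-SVP in the gas phase, came out 4.8 kcal/mol too large. Stated as a difference, the barrier in electronic energy above the complex of the two partners at ωB97M-V/def2-TZVP//B3LYP-D3(BJ)/def2-SVP in the gas phase of the 4-nitrophenyl member lies 2.3 kcal/mol above that of the difluoromethyl member.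

For the transition states that come next, by bond order is meant the Wiberg bond order in the IAO basis, by charge the IAO charge, at B3LYP-D3(BJ)/def2-SVP. The varied group sits on C5, and the bond to ask about there is N4-C5; the other new bond, C2-C3, is then the one at the methyl-bearing end. How far have these two bonds come in each member, and what charges sit on the reacting atoms? The two members are about the same in the share of its change in bond order that C2-C3 has made, the share of its change in bond order that N4-C5 has made, the charge on C2, the charge on N4 and the charge on C3, all at the transition state. At the transition state of the 4-nitrophenyl member, C2-C3 is further along than N4-C5. The transition state is early in both members. On C5 itself, the atom that carries the varied group, the charge on C5 at the transition state of the 4-nitrophenyl member, -0.10 e, is more positive than that at the transition state of the difluoromethyl member, -0.14 e.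

Both paths end at a ring, `CC1=C(c2ccc([N+](=O)[O-])cc2)N=NC1` for one member and `CC1=C(C(F)F)N=NC1` for the other. For these products, the reaction energy in electronic energy between the minima at the two ends of the path at ωB97M-V/def2-TZVP//B3LYP-D3(BJ)/def2-SVP in the gas phase for the difluoromethyl member, -54.7 kcal/mol, is lower than that for the 4-nitrophenyl member, -51.5 kcal/mol.

A second pair of barriers closes the comparison. The 4-nitrophenyl member has a barrier for the 4-nitrophenyl member of 18.5 kcal/mol in electronic energy above the complex of the two partners at B3LYP-D3(BJ)/def2-SVP in the gas phase. The difluoromethyl member has a barrier for the difluoromethyl member of 17.8 kcal/mol in electronic energy above the complex of the two partners at B3LYP-D3(BJ)/def2-SVP in the gas phase.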